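Student: How can one saddle point have several barriers, all of them correct?

Tutor: Begin with the bonds that have to be made and the bonds that change. The step as drawn is `Cl[C:8]1=[CH:2]CC[CH:3]=[CH:1]1.COC(=O)[C:4]#[C:9]C(F)(F)F>>COC(=O)[C:4]1=[C:9](C(F)(F)F)[C@H:3]2CC[C@@H:2]1[C:8](Cl)=[CH:1]2`. Two bonds form, C2-C4 and C3-C9, and they tie C2 and C3 of the six-membered ring to the two carbons of the alkyne. In the ring, C2-C8 drops to a single bond, C1-C3 drops to a single bond and C8-C1 rises to a double bond. C4-C9 goes from a triple to a double bond. The chlorine stays on C8, the ester group on C4 and the trifluoromethyl group on C9. C2 and C3 remain linked through their two methylene carbons, so the product is a bridged ring system.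

As drawn, from left to right, this step is a Diels-Alder reaction with an alkyne as the dienophile.

Turning an acyl group about its bond to the alkyne carbon can give more than one saddle point, and only one of them is given here, so its barrier is not shown to be the lowest; in a check of twelve reactions of ester and ketone alkynes (b3lyp-d3bj with def2-svp, three starts each, one group turned) two or three were found, the next about as high as the lowest on ten.

Three things are open. How high does the saddle point stand? From which zero is that height counted? And what becomes of it when the same geometries are taken to another level?

We need a convention to start from: energies are given in electronic energy at ωB97M-V/def2-TZVP//B3LYP-D3(BJ)/def2-SVP in the gas phase and a barrier is counted from the separated molecules, unless something else is named. Under it, the saddle point carries a 12.2 kcal/mol barrier at ωB97M-V/def2-TZVP//B3LYP-D3(BJ)/def2-SVP in the gas phase, in electronic energy, above the separated molecules.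

Now take the starting point of that count. The two partners also form a complex, and this minimum at the reactant end of the path is a zero of its own. Counted from the complex, the saddle point carries a 19.5 kcal/mol barrier at ωB97M-V/def2-TZVP//B3LYP-D3(BJ)/def2-SVP in the gas phase, in electronic energy, above the complex of the two partners.

The distance between the two zeros can also be stated at the level of the geometries. Counted from the complex of the two partners the barrier in electronic energy at B3LYP-D3(BJ)/def2-SVP in the gas phase is 11.1 kcal/mol higher than counted from the separated molecules. The depth of the complex is no sharp number here: in a double-zeta basis close partners borrow each other's basis functions, and that lowers both the complex and the transition state by a few kcal/mol against the separated molecules.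

Next, keep the structures fixed and change only the method for the energy. What does each method give? With the saddle point and the minima on both sides kept as optimised at B3LYP-D3(BJ)/def2-SVP, the barrier in electronic energy above the separated molecules in the gas phase comes to 5.2 kcal/mol at B3LYP-D3(BJ)/def2-SVP, 16.3 kcal/mol at B3LYP/6-31G(d), 4.2 kcal/mol at PBE0-D3(BJ)/def2-SVP, 14.5 kcal/mol at ωB97X-D/def2-TZVP and 12.2 kcal/mol at ωB97M-V/def2-TZVP.

Take the shift against the geometry's own level. Going from B3LYP-D3(BJ)/def2-SVP to B3LYP/6-31G(d)//B3LYP-D3(BJ)/def2-SVP, in electronic energy in the gas phase, raises the barrier, counted from the separated molecules, by 11.1 kcal/mol. Likewise, going from B3LYP-D3(BJ)/def2-SVP to ωB97X-D/def2-TZVP//B3LYP-D3(BJ)/def2-SVP, in electronic energy in the gas phase, raises the barrier, counted from the separated molecules, by 9.3 kcal/mol.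

Where does the step lead? It ends at `COC(=O)C1=C(C(F)(F)F)[C@@H]2C=C(Cl)[C@H]1CC2`. The step has a -55.4 kcal/mol reaction energy at ωB97M-V/def2-TZVP//B3LYP-D3(BJ)/def2-SVP in the gas phase, in electronic energy, between the minima at the two ends of the path. The same step has a -52.5 kcal/mol reaction energy at B3LYP-D3(BJ)/def2-SVP in the gas phase, in electronic energy, between the minima at the two ends of the path.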